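In the reaction `C1=NC[C@H:5]([CH3:8])[O:1]1>>C1=NC[C-:5]=[O+:1]1.[CH4:8]`, C8-H5 forms. C5-H5 breaks, and C8-C5 breaks. What changes in this step is this: a carbon-hydrogen bond forms, a carbon-carbon bond breaks, a carbon-hydrogen bond breaks and a carbon-oxygen single bond becomes a double bond; the class of this step holds steps that start from one molecule, taken from two public data sets and computed anew, that share one pattern of such changes with it. Of a structure only the changing bonds, and which of them have an atom in common, decide on membership; 10 non-hydrogen atoms is the largest member's size. The reactant, `[CH3:8][C@H:5]1CN=C[O:1]1`, is a five-membered ring of one oxygen, one nitrogen and three carbons. Going round from O1, the ring runs through C5 and a methylene carbon to the nitrogen, which is joined by a double bond to a carbon bearing one hydrogen, and that carbon closes back onto O1. C5 is a stereocentre with four different neighbours: O1, the methylene carbon, H5 and the methyl carbon C8. C8 bears three further hydrogens, and H5 and C8 both start on C5. Both leave C5 and end up bonded to each other in methane, `[CH4:8]`. The C5-O1 bond rises to a double bond. In the other product, `[C-:5]1=[O+:1]C=NC1`, C5 now bears only the methylene carbon and the double bond to O1, and it carries a formal negative charge, while O1 carries a formal positive charge. At the saddle point, three of the four named atoms, C5, H5 and C8, form a ring, and O1 lies outside it. In this class one molecule passes through the saddle point; its barriers here are measured from the minimum at the reactant end of the path, at B3LYP-D3(BJ)/def2-SVP, on that level's own geometries and harmonic frequencies, the gas ideal at 1 atm, 298.15 K. Zero-point energy, thermal enthalpy and entropy all change on the way up; the first two changes, and minus the temperature times the third, make the electronic barrier a free energy of activation. The electronic barrier of this step, 86.7 kcal/mol, becomes 81.1 kcal/mol in free energy: the correction amounts to -5.6 kcal/mol. Taken alone the entropy term amounts to -0.7 kcal/mol; with one molecule, translation is kept and rotation nearly so, and what changes is vibration. Four in five of 199 counted steps of the class show a correction from -6.1 kcal/mol to -3.2 kcal/mol, median -4.2 kcal/mol; this step's correction lies inside that range. For a further step of the class: its electronic barrier less 4.2 kcal/mol, margin 1.9 kcal/mol: enough in at least four of five counted steps. Tried on this step: 86.7 kcal/mol with 4.2 kcal/mol taken off comes to 82.5 kcal/mol; the calculation gives 81.1 kcal/mol: 1.4 kcal/mol off, inside the margin.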